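`Clc1ccc(-c2cccc[n:2]2)cc1.C[C:1](=[O:6])[O:7][OH:5]`

The question is which bonds change at the named atoms of this step, and what its barrier says for a next step of the same class. On the pyridine ring, N2 has two ring carbons as neighbours, and one of them bears a para-chlorophenyl group. In the peracid, the reacting oxygen O5 is the end of the peroxy unit: it bears H5 and is bonded to O7. O7 is bonded to C1, which also carries the carbonyl oxygen O6 and a methyl group. The reaction as drawn is `Clc1ccc(-c2cccc[n:2]2)cc1.C[C:1](=[O:6])[O:7][OH:5]>>Clc1ccc(-c2cccc[n+:2]2[O-:5])cc1.C[C:1]([OH:6])=[O:7]`. As drawn, from left to right, this step is an oxidation of a pyridine at nitrogen to its N-oxide by a peracid. Two bonds form and two break. N2-O5 forms and O5-O7 breaks, which hands O5 from the peracid to the ring nitrogen. O5-H5 breaks and H5-O6 forms, which places H5 on the former carbonyl oxygen. On the acid side, C1-O6 drops to a single bond and O7-C1 rises to a double bond. The first product carries formal charges that the pyridine lacks: plus on N2 and minus on O5, whose one bonded atom is N2. The second product is acetic acid, with O6 as its hydroxyl oxygen and O7 as its carbonyl oxygen. Counted from the separated molecules: electronic energies, gas phase, geometries from B3LYP-D3(BJ)/def2-SVP throughout. This step's barrier reads 27.0 kcal/mol at M06-2X/def2-TZVP and 23.0 kcal/mol at ωB97M-V/def2-TZVP, a move by -4.0 kcal/mol. Computed alike, 58 steps of its class show a median move of -3.8 kcal/mol; eight of ten of those steps lie between -4.0 kcal/mol and -3.6 kcal/mol: this step lies at the lower edge of that span. The class's median added to the barrier at M06-2X/def2-TZVP estimates the barrier at ωB97M-V/def2-TZVP for a next step computed alike, 0.2 kcal/mol being the allowance: in the class itself that held for eight of ten or more of the steps. Before anything is added, this step's two barriers stand 4.0 kcal/mol apart; the median puts the sum at 23.2 kcal/mol, a distance of 0.2 kcal/mol: within the allowance. This step is one of the 58 steps counted.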